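The step as drawn is `F[C:1]([CH:8]=[CH2:4])=[CH2:2].O=C[C:5](F)=[CH2:3]>>O=C[C@@:5]1(F)[CH2:4][CH:8]=[C:1](F)[CH2:2][CH2:3]1`. In the first molecule a fluorine sits on C1, next to the methylene end C2, and C1 is joined to C8, which carries the methylene end C4. In the second molecule C5 bears a fluorine and a formyl group, and its double bond runs to the methylene end C3.

Which bonds change? C4-C5 and C2-C3 form, and a six-membered ring closes. C8-C1 rises to a double bond, while C1-C2, C4-C8 and C5-C3 drop to single bonds. The step drawn here, read from left to right, is a Diels-Alder reaction. The transition state in the calculation is endo, with formyl as the reference group, and the formyl carbonyl is turned s-cis to the reacting C5-C3 double bond.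

What might one foresee from the structures? The forecaster judged that the formyl group and the fluorine on C5 would activate the dienophile only moderately. It reasoned that the fluorine on C1 would weaken the donor ability of the diene. The barrier should stand somewhat above that of the parent reaction, because of the quaternary center at C5 and that weaker donor ability. The reaction should run strongly downhill, since two sigma bonds would replace two pi bonds. The forecaster expected the fluorine on the alkene carbon C1 of the product to add only a slight penalty.

How high is the barrier? Unless something else is named, barriers are counted from the separated molecules and given in electronic energy, in the gas phase, at ωB97M-V/def2-TZVP//B3LYP-D3(BJ)/def2-SVP. Counted this way, the calculation gives a barrier of 18.4 kcal/mol above the separated molecules, in electronic energy at ωB97M-V/def2-TZVP//B3LYP-D3(BJ)/def2-SVP in the gas phase. The blind forecast of 19.0 kcal/mol for the barrier in electronic energy above the separated molecules at ωB97M-V/def2-TZVP//B3LYP-D3(BJ)/def2-SVP in the gas phase lies 0.6 kcal/mol over the calculated value and counts as a hit.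

What do other kinds of energy make of the same saddle point? Zero-point energy is the vibrational energy that a molecule keeps in its lowest vibrational state. Including it gives a barrier of 19.9 kcal/mol above the separated molecules, in electronic energy with zero-point energy at ωB97M-V/def2-TZVP//B3LYP-D3(BJ)/def2-SVP in the gas phase. Enthalpy comes next, with a barrier of 19.2 kcal/mol above the separated molecules, in enthalpy at ωB97M-V/def2-TZVP//B3LYP-D3(BJ)/def2-SVP in the gas phase. Free energy then stands at a barrier of 32.8 kcal/mol above the separated molecules, in free energy (harmonic, 1 atm) at ωB97M-V/def2-TZVP//B3LYP-D3(BJ)/def2-SVP in the gas phase. A separate treatment of the low modes gives a barrier of 33.2 kcal/mol above the separated molecules, in free energy (low modes after Grimme, 1 atm) at ωB97M-V/def2-TZVP//B3LYP-D3(BJ)/def2-SVP in the gas phase. The standard state is the remaining choice. The harmonic treatment then gives a barrier of 30.9 kcal/mol above the separated molecules, in free energy (harmonic, 1 M) at ωB97M-V/def2-TZVP//B3LYP-D3(BJ)/def2-SVP in the gas phase, and the low-mode treatment gives a barrier of 31.3 kcal/mol above the separated molecules, in free energy (low modes after Grimme, 1 M) at ωB97M-V/def2-TZVP//B3LYP-D3(BJ)/def2-SVP in the gas phase.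

From where is the count taken? The two partners can also start from their complex. In electronic energy, that zero gives a barrier of 19.1 kcal/mol above the complex of the two partners, in electronic energy at ωB97M-V/def2-TZVP//B3LYP-D3(BJ)/def2-SVP in the gas phase. In free energy, it gives a barrier of 23.5 kcal/mol above the complex of the two partners, in free energy (harmonic, 1 atm) at ωB97M-V/def2-TZVP//B3LYP-D3(BJ)/def2-SVP in the gas phase.

Where does the step lead? It ends at `O=C[C@@]1(F)CC=C(F)CC1`. The path closes with a -48.7 kcal/mol reaction energy between the minima at the two ends of the path, in electronic energy at ωB97M-V/def2-TZVP//B3LYP-D3(BJ)/def2-SVP in the gas phase. The geometry level has a -45.0 kcal/mol reaction energy between the minima at the two ends of the path, in electronic energy at B3LYP-D3(BJ)/def2-SVP in the gas phase. The overall change comes to a -49.5 kcal/mol reaction energy between the separate, relaxed molecules of the two sides, in electronic energy at ωB97M-V/def2-TZVP//B3LYP-D3(BJ)/def2-SVP in the gas phase. The blind forecast of -41.0 kcal/mol for the reaction energy in electronic energy between the separate, relaxed molecules of the two sides at ωB97M-V/def2-TZVP//B3LYP-D3(BJ)/def2-SVP in the gas phase lies 8.5 kcal/mol over the calculated value.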